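Student: Starting from the drawing of this step, how do I reach the correction on its reaction energy, and what margin do I keep?

Tutor: Start with what sits at the reacting atoms in the drawing: `C[C:6](C)=[S+:4][O-:2].CC(C)[C:1]#[C:3]C>>CC(C)[C:1]1=[C:3](C)[O:2][S:4][C:6]1(C)C`. The step drawn here, read from left to right, is a 1,3-dipolar cycloaddition of a sulfine (a thiocarbonyl oxide) to an alkyne. The left side holds two molecules. In the sulfine `C[C:6](C)=[S+:4][O-:2]`, C6 carries two methyl groups and is doubly bonded to S4; S4 has a formal positive charge, and O2, singly bonded to it, has a formal negative charge. In the alkyne `C[C:3]#[C:1]C(C)C`, a triple bond joins C1 and C3; C1 carries an isopropyl group and C3 a methyl group. The right side holds one molecule, `C[C:3]1=[C:1](C(C)C)[C:6](C)(C)[S:4][O:2]1`, with a ring of five atoms, three of them carbon, one oxygen and one sulfur, and it has no formal charges. Two bonds are new there. C6-C1 forms and joins the dimethyl-bearing carbon of the sulfine to the isopropyl-bearing end of the alkyne. O2-C3 forms and joins the oxygen to the methyl-bearing end. C6-S4 drops to a single bond. C1-C3 is drawn triple on the left and double on the right. Of the bonds on the left, none is gone outright.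

Each reaction energy is the difference between the separate, relaxed molecules of the two sides: what the product side has, less what the reactant side has; the level is B3LYP-D3(BJ)/def2-SVP in the gas phase, for geometries and harmonic frequencies too; the class is one in which two molecules become one. For this step the calculation gives a reaction energy of -54.8 kcal/mol in electronic energy and of -50.6 kcal/mol with zero-point energy: its correction is +4.2 kcal/mol. Every vibration keeps some energy even at absolute zero, its zero-point energy; one molecule made from two has more vibrations than the two had together. Over 22,029 computed steps of every class in which two molecules become one (up to 28 non-hydrogen atoms), the median of the corrections is +4.5 kcal/mol and four in five fall between +3.4 kcal/mol and +5.6 kcal/mol; for a step whose class is not counted, that gives: electronic reaction energy plus 4.5 kcal/mol, margin 1.1 kcal/mol. That margin comes from the classes counted, most of them cycloadditions, and holds less often outside them. Within the class, over 679 counted steps, the correction has its median at +4.3 kcal/mol; +3.8 kcal/mol to +4.8 kcal/mol holds four of five; the step told here stands inside that range. The finer rule puts the reaction energy with zero-point energy of a further step of the class at its electronic reaction energy plus 4.3 kcal/mol, margin 0.5 kcal/mol, that range's farthest reach from its median; neither margin says how accurate a reaction energy is at this level: each measures the spread of the correction. On this step, by the count of molecules alone, -54.8 kcal/mol plus 4.5 kcal/mol gives -50.3 kcal/mol, 0.3 kcal/mol from the computed -50.6 kcal/mol: inside the count's margin of 1.1 kcal/mol. The class's rule, worked likewise: -54.8 kcal/mol plus 4.3 kcal/mol gives -50.5 kcal/mol, 0.1 kcal/mol from the computed -50.6 kcal/mol, inside the class's margin of 0.5 kcal/mol; here the class's rule comes nearer. Oxidised sulfur needs a larger basis than def2-SVP. B3LYP-D3(BJ)/def2-SVP puts this step's electronic reaction energy too low: on the same geometries ωB97M-V/def2-TZVP gives -44.5 kcal/mol.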